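We put the step on the board and read it from the far end: `[RhH2+:1]<-1<-2(<-[CH:3](CN3CCc4c(ccc5c4[C@H](CCC5)C3)Cl)=[CH2:6]2)(<-[OH]C)<-[P:4](CC[P:5]1(c1ccccc1)c1ccccc1)(c1ccccc1)c1ccccc1>>[RhH+:1]<-1(<-[P:5](c2ccccc2)(CC[P:4]1(c1ccccc1)c1ccccc1)c1ccccc1)([C@H:3]([CH3:6])CN1C[C@@H]2c3c(ccc(c3CC1)Cl)CCC2)<-[OH]C` We begin at the chlorine, which sits on a benzene ring. Beside the carbon bearing that chlorine, the benzene ring shares an edge with a nitrogen ring, and the neighbouring edge belongs to a saturated carbon ring. Both of these rings share a carbon that carries one hydrogen and a drawn stereocentre. Walking round the nitrogen ring, we reach a tertiary amine nitrogen. From that nitrogen a single methylene leads out of the ring to C3, and C3 carries the end carbon C6 through a double bond. Here the walk reaches the metal: C3 and C6 together face Rh1. An arrow in the drawing marks a ligand atom that lends electrons to the metal, and arrows from neighbouring carbons stand together for one side-on hold. Rh1 also carries H1 and a further hydrogen, and H1 is the atom we track. The step is a hydride shift from a cationic rhodium dihydride to the end carbon of a bound alkene. In the starting complex Rh1 holds bis(diphenylphosphino)ethane and methanol. The structures and energies stem from the neural network potential OrbMol v2. The whole is a cation with one charge, treated without a counterion.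

At the other end of the step, the drawing has C3 held to Rh1 by a single bond, and C6 is a methyl carbon carrying the former H1. Which bonds take part? C6-H1 forms while Rh1-H1 and Rh1-C6 turn into an agostic contact. Does the alkene have to swing round first? The alkene starts lined up with the bond from Rh1 to H1, so no turn is in the barrier. What becomes of H1 once it reaches C6? Though it is not drawn, at the end H1 and C6 are still held by Rh1, an agostic contact. What do we hold back about the new bond at the transition state? No length is given for C6-H1 in the transition structure, where the method is less certain.

We follow the moving hydrogen along the path. At the saddle point Rh1-H1 measures 1.63 Å; it is 1.58 Å before the step and 1.84 Å after the step. At the transition state Rh1-C6 reads 2.24 Å; it is 2.28 Å before the step and 2.31 Å after the step. After the step C6-H1 reads 1.20 Å. Now we look at the carbon that stays on the metal. C3-C6 goes from 1.37 Å through 1.42 Å in the transition state to 1.49 Å. Rh1-C3 is 2.14 Å at the saddle and 2.06 Å after the step. The angle C3-Rh1-H1 reads about 80° in the transition state, against about 105° before the step and 70° after the step. Then we read the chelate, one phosphorus at a time. Rh1-P5 moves from 2.38 Å through 2.32 Å at the transition state to 2.24 Å. Before the step Rh1-P4 is 2.25 Å, at the saddle point 2.30 Å, after the step 2.35 Å.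

With the shape on the board, we turn to the energies. OrbMol v2 aims to copy ωB97M-V/def2-TZVPD; a small network taught at this level on similar steps corrected its electronic energies. Electronic energies hold no zero-point energy, and a hydrogen moves in this step. Gas-phase electronic energy is meant, measured from the starting minimum. Reading the profile, we find a climb of 6.0 kcal/mol to the saddle point. The barrier rests on one starting conformer. One arrangement of the ligands was computed. The step ends 1.8 kcal/mol above its start. The profile also gives an activation barrier of 4.2 kcal/mol for the way back. This is one step of the cycle, from a complex treated as formed.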